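How far along its path does the saddle point of this step lie, and where does that stand among steps of its kind?

Start at the reactant end of the path, before any bond has started to change. Two separate molecules stand there. One is `[Cl:2][C:6][Cl:5]`, a lone carbon, C6, whose only neighbours are the two chlorine atoms Cl2 and Cl5. The other is `[CH:7]#[C:8]C(C)(C)C(C)C`, an alkyne whose triple bond joins C7 and C8.

Look next at what sits on those reacting atoms. C7 stands at the end of the chain and bears one hydrogen. C8 bears a saturated carbon, and that carbon in turn carries two methyl groups and an isopropyl group. The two alkyne carbons therefore differ as drawn: one has a hydrogen, the other a branched alkyl group. C6 has chlorine on both of its occupied positions and no hydrogen. No formal charge is drawn on any atom.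

Now write the whole change out, with labels on the reacting atoms: `[Cl:2][C:6][Cl:5].CC(C)C(C)(C)[C:8]#[CH:7]>>CC(C)C(C)(C)[C:8]1=[CH:7][C@:6]1([Cl:2])[Cl:5]`.

As drawn, from left to right, this step is an addition of a singlet carbene to an alkyne (a cyclopropene forms).

Go through it atom by atom. C6 forms a new bond to C7 and a new bond to C8, so two bonds form, and both of them start from the same carbon. The product, `CC(C)C(C)(C)[C:8]1=[CH:7][C:6]1([Cl:2])[Cl:5]`, holds a three-membered ring made of C6, C7 and C8. C7-C8 drops to a double bond, drawn inside that ring. Nothing is drawn as breaking.

Count the neighbours on each side of the arrow. C6 goes from two neighbours to four: Cl2, Cl5, C7 and C8. C7 goes from two to three, with its hydrogen still in place. C8 also goes from two to three, with its branched alkyl group still in place. The two methyl groups and the isopropyl group stand on the same saturated carbon in the alkyne and in the product. Cl2-C6 and C6-Cl5 are drawn as single bonds on both sides.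

So how far have C6-C7 and C6-C8 come at the saddle point?

A bond's progress is the share made of its change in Wiberg bond order from end to end of the path; the energies, electronic, in the gas phase, at B3LYP-D3(BJ)/def2-SVP, count from the complex of the two partners. 3.3 kcal/mol is the barrier, -68.5 kcal/mol the reaction energy. The saddle point has C6-C7 at 2.54 Å (bond order 0.27) and C6-C8 at 2.17 Å (bond order 0.27). The 141 steps of its class, computed alike, have a median of 26% for how far the two forming bonds have come at the saddle point, and eight of ten lie between 19% and 36%; here it is 25% on the mean: this step lies inside that span. Up to a reaction energy of -64.2 kcal/mol, their median, these steps make up the more downhill half, with saddle points at a median of 25%; the other half at 31%: in this class the bonds have come less far at the saddle points of the more downhill steps; this step is of the more downhill half. Three classes computed alike, in the order of their median reaction energies, each with that median and with the median of how far the bonds have come at its saddle points: this step's own class, 141 steps: -64.2 kcal/mol, 26%; 97 steps of the kind a ring closure of an N-acyl nitrile imine to a 1,3,4-oxadiazole: -31.8 kcal/mol, 16%; 115 steps of the kind a retro-Diels-Alder loss of an alkene from a bicyclooctadiene to an arene: -5.2 kcal/mol, 51%. In this step's class the bonds have come within 10 points of the class's median in eight of ten or more of the steps: so much to allow for on a next step of the class; less far the more downhill that next step is. At the more reliable ωB97M-V/def2-TZVP the median reaction energy for the ring closure of an N-acyl nitrile imine to a 1,3,4-oxadiazole would be about -41 kcal/mol in place of -31.8 kcal/mol.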